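A: Start from the structure as drawn, `C1CCN([C:3]([CH2:4][CH2:5][CH:8]=[CH2:9])=[CH2:7])C1`. C3 bears the pyrrolidine nitrogen, the methylene C7 through a double bond, and the chain C4, C5. C8 and C9 are an unsubstituted vinyl end.
B: Which bonds must change?
A: C9-C7 forms and C5-C4 breaks. C3-C7 drops to a single bond and C4-C3 rises to a double bond; C9-C8 drops to a single bond and C8-C5 rises to a double bond. The reacting atoms make a ring of six atoms at the transition state, in the boat shape.
B: And the product, `C=CCCC(=C)N1CCCC1`, is written exactly like the reactant.
A: The forecaster reasoned that the nitrogen stays on a carbon that is trigonal on both sides, so the reaction energy should vanish. For the barrier, the forecaster argued that the nitrogen lone pair would ease the chair path of the bare diene. It expected the boat shape to add a penalty on top of that.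
B: Before any number, the convention?
A: Yes: unless something else is named, an energy here is an electronic energy at ωB97M-V/def2-TZVP on geometries from B3LYP-D3(BJ)/def2-SVP in the gas phase, and a barrier is counted from the reactant at its lowest located minimum.
B: How high is the saddle point, then?
A: The calculation finds a 41.9 kcal/mol barrier in electronic energy above the reactant at its lowest located minimum at ωB97M-V/def2-TZVP//B3LYP-D3(BJ)/def2-SVP in the gas phase. The blind forecast of 35.0 kcal/mol for the barrier in electronic energy above the reactant at its lowest located minimum at ωB97M-V/def2-TZVP//B3LYP-D3(BJ)/def2-SVP in the gas phase was 6.9 kcal/mol too low.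
B: The balance of the two sides?
A: On that, the blind forecast of 0.0 kcal/mol for the reaction energy in electronic energy between the separate, relaxed molecules of the two sides at ωB97M-V/def2-TZVP//B3LYP-D3(BJ)/def2-SVP in the gas phase was exactly right, which counts as a hit.
B: Now the other kinds of energy.
A: With vibrations in their ground state, going from electronic energy to electronic energy with zero-point energy at B3LYP-D3(BJ)/def2-SVP in the gas phase lowers the barrier, counted from the reactant at its lowest located minimum, by 1.2 kcal/mol. The enthalpy of activation is the difference in heat content between saddle point and reactant, thermal terms included. Here, going from electronic energy to enthalpy at B3LYP-D3(BJ)/def2-SVP in the gas phase lowers the barrier, counted from the reactant at its lowest located minimum, by 1.8 kcal/mol.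
B: And other levels on the same geometries?
A: Side by side, with the saddle point and the minima on both sides kept as optimised at B3LYP-D3(BJ)/def2-SVP, the barrier in electronic energy above the reactant at its lowest located minimum in the gas phase comes to 36.5 kcal/mol at B3LYP-D3(BJ)/def2-SVP, 39.6 kcal/mol at B3LYP/6-31G(d), 42.2 kcal/mol at ωB97X-D/6-311+G(d,p) and 41.9 kcal/mol at ωB97M-V/def2-TZVP.
B: Back to the home level: the free energy?
A: With low modes treated after Grimme one obtains a 41.6 kcal/mol barrier in free energy (low modes after Grimme, 1 M) above the reactant at its lowest located minimum at ωB97M-V/def2-TZVP//B3LYP-D3(BJ)/def2-SVP in the gas phase. The purely harmonic treatment leaves a 42.1 kcal/mol barrier in free energy (harmonic, 1 M) above the reactant at its lowest located minimum at ωB97M-V/def2-TZVP//B3LYP-D3(BJ)/def2-SVP in the gas phase.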